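The bonds to make and break, read off `COC(=O)C[C:2]([C-:3](C(F)(F)F)[N+:6](C)=[CH2:7])=[O:9]>>COC(=O)C[C:2]1=[C:3](C(F)(F)F)[N:6](C)[CH2:7][O:9]1`: C7-O9 forms, and nothing breaks outright. C2-O9 drops to a single bond. N6-C7 drops to a single bond. C3-C2 rises to a double bond.

Left side, atom by atom: C3 carries the trifluoromethyl group and a formal minus charge, N6 carries the methyl group and a formal plus charge, C7 is the methylene end of the double bond to N6, and O9 is the carbonyl oxygen on C2. C2 also holds the chain that ends in the methyl ester. On the right the formal charges are gone, and C2, C3, N6, C7 and O9 make a five-membered ring. As drawn, from left to right, this step is a ring closure of an acyl azomethine ylide to a 4-oxazoline.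

Note for later: the saddle point and the minima on both sides were optimised at B3LYP-D3(BJ)/def2-SVP, and every other level here is a single point on those structures. How high is the barrier to closing C7-O9? Where does the product lie relative to the reactant? And how far do those two numbers differ from one level to the next?

Start at the geometry's own level. Energies are given in electronic energy at B3LYP-D3(BJ)/def2-SVP in the gas phase and a barrier is counted from the reactant at its lowest located minimum, unless something else is named. For the ring closure the calculation gives a 3.1 kcal/mol barrier at B3LYP-D3(BJ)/def2-SVP in the gas phase, in electronic energy, above the reactant at its lowest located minimum. The whole step comes out with a -9.7 kcal/mol reaction energy at B3LYP-D3(BJ)/def2-SVP in the gas phase, in electronic energy, between the reactant and the product, each at its lowest located minimum.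

Now the basis set changes, and this single point gives a 3.0 kcal/mol barrier at B3LYP-D3(BJ)/def2-TZVP//B3LYP-D3(BJ)/def2-SVP in the gas phase, in electronic energy, above the reactant at its lowest located minimum. For the whole step it has a -9.3 kcal/mol reaction energy at B3LYP-D3(BJ)/def2-TZVP//B3LYP-D3(BJ)/def2-SVP in the gas phase, in electronic energy, between the reactant and the product, each at its lowest located minimum. Set against B3LYP-D3(BJ)/def2-SVP, B3LYP-D3(BJ)/def2-TZVP//B3LYP-D3(BJ)/def2-SVP moves the barrier, counted from the reactant at its lowest located minimum, by 0.1 kcal/mol: the two values count as about the same; both barriers are in electronic energy in the gas phase.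

Last, another functional as a single point on those same structures: here the ring closure has a 3.9 kcal/mol barrier at M06-2X/def2-TZVP//B3LYP-D3(BJ)/def2-SVP in the gas phase, in electronic energy, above the reactant at its lowest located minimum. The whole step stands at a -14.6 kcal/mol reaction energy at M06-2X/def2-TZVP//B3LYP-D3(BJ)/def2-SVP in the gas phase, in electronic energy, between the reactant and the product, each at its lowest located minimum. Set against B3LYP-D3(BJ)/def2-SVP, M06-2X/def2-TZVP//B3LYP-D3(BJ)/def2-SVP moves the barrier, counted from the reactant at its lowest located minimum, by 0.8 kcal/mol: the two values count as about the same; both barriers are in electronic energy in the gas phase.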